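`COC(=O)[C:7]#[N+:2][N-:3]C.C[C@@H](C(F)F)[CH:8]=[O:4]`

Notes to self on this step, starting with the groups. C7 carries the methyl ester group through the ester's carbonyl carbon, and its one other neighbour is N2. N2 sits between C7 and N3 and holds the formal plus charge. N3 holds the formal minus charge and bears a methyl group. On the other partner, C8 is an aldehyde carbon: it carries one hydrogen, the double bond to O4, and a neighbouring stereocentre that bears a methyl group and a difluoromethyl group. O4 has no other neighbour.

The reaction as drawn: `COC(=O)[C:7]#[N+:2][N-:3]C.C[C@@H](C(F)F)[CH:8]=[O:4]>>COC(=O)[C:7]1=[N:2][N:3](C)[C@@H:8]([C@@H](C)C(F)F)[O:4]1`

The step drawn here, read from left to right, is a 1,3-dipolar cycloaddition of a nitrile imine to a carbonyl group.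

Now read the two sides against each other. Two bonds form, C7-O4 and N3-C8. The product is drawn with a five-membered ring. That ring runs through C7, N2, N3, C8 and O4, and back to C7. The ester group and the methyl group on N3 stay outside it. O4-C8 drops to a single bond. C7-N2 is drawn triple on the left and double on the right. The formal charges on N2 and N3 are gone in the product as drawn. C8 is drawn there as a new stereocentre, holding its hydrogen, N3, O4 and the side chain. No atom leaves: the product contains every atom of both partners.

Three things stay open: where the transition state lies, how high it stands, and how far the forming bonds have come there.

Now the path. Unless something else is named, barriers are counted from the complex of the two partners and given in electronic energy, in the gas phase, at B3LYP-D3(BJ)/def2-SVP. Bond orders are Wiberg bond orders in the IAO basis. The path has a single stage. Watch C7-O4 and N3-C8 along it.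

At 3% of the stretch of the path in which the bonds change, the electronic energy at B3LYP-D3(BJ)/def2-SVP in the gas phase is 4.0 kcal/mol above the complex of the two partners, with C7-O4 at 2.60 Å (bond order 0.04), N3-C8 at 2.49 Å (0.09).

Where does the transition state lie? The transition state comes at 46% of the stretch of the path in which the bonds change.

How high is that saddle point? The calculation gives an 8.6 kcal/mol barrier above the complex of the two partners, in electronic energy at B3LYP-D3(BJ)/def2-SVP in the gas phase. Beside it stands a 9.8 kcal/mol barrier above the complex of the two partners, in electronic energy at ωB97M-V/def2-TZVP//B3LYP-D3(BJ)/def2-SVP in the gas phase.

How far have the forming bonds come at the transition state? At the transition state the two forming bonds stand, on average, at 26% of their change in bond order; under 40% counts as early and over 60% as late, so it is early; the per cent of the stretch measures something else, the place on the way.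

Now look again at C7-O4 and N3-C8, on the descent. At 76% of the stretch of the path in which the bonds change, the electronic energy at B3LYP-D3(BJ)/def2-SVP in the gas phase is 5.6 kcal/mol below the complex of the two partners, with C7-O4 at 1.70 Å (bond order 0.70), N3-C8 at 1.85 Å (0.68).

Note that the point at 76% of that stretch is not the path's end: its energy stands 40.7 kcal/mol above the minimum at the product end of the path. The step has a reaction energy of -46.3 kcal/mol between the minima at the two ends of the path, in electronic energy at B3LYP-D3(BJ)/def2-SVP in the gas phase.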